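`C[C@@H:5]([O:9]N)[CH2:4][OH:6]`

The ring in which the bonds change holds four reacting atoms at the saddle point, C4, C5, O6 and O9, and the step is drawn as `C[C@@H:5]([O:9]N)[CH2:4][OH:6]>>C[C@H:5]([OH:6])[CH2:4][O:9]N`. Sorted by what happens to the bonds, this step stands with steps that start from one molecule, from two public data sets, recomputed at one level, in which likewise two carbon-oxygen bonds form and two carbon-oxygen bonds break. For the class it counts which bonds change and which of them share an atom, nothing else in the molecule; no member has more than 9 non-hydrogen atoms.

What is the reactant? It is a neutral molecule of six non-hydrogen atoms: three carbons, two oxygens and one nitrogen. The chain runs from a methyl group through C5 to the methylene carbon C4, and the drawing shows no ring and no multiple bond.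

What sits at the two reacting carbons? C5 bears the methyl group, one hydrogen and O9, the oxygen of an aminooxy group whose nitrogen carries two hydrogens. C4 bears two hydrogens and O6, the oxygen of a hydroxyl group. C5 is a stereocentre, and C4 is none.

Which bonds change? On the side of the breaking bonds, C5-O9 breaks and C4-O6 breaks. On the side of the new bonds, C5-O6 forms and C4-O9 forms.

What is new in the product? C5 now bears the hydroxyl group through O6, and C4 bears the aminooxy group through O9. The product is an isomer of the reactant, and its drawing gives C5 the opposite configuration.

Measured from the minimum at the reactant end of the path, the two barriers share one level, B3LYP-D3(BJ)/def2-SVP, which also gave geometries and harmonic frequencies; the gas counts as ideal, 1 atm, 298.15 K; in this class one molecule passes through the saddle point. From electronic to Gibbs free energy a barrier adds three changes: zero-point energy, thermal enthalpy, and entropy times minus the temperature. In free energy the barrier of this step reads 78.6 kcal/mol, in electronic energy 82.2 kcal/mol: they differ by the correction, -3.6 kcal/mol. By itself the entropy term is -0.1 kcal/mol: on one molecule's way to the saddle point, translation and nearly all rotation stay as they were. 127 steps counted for the class: a median correction of -3.5 kcal/mol, four in five between -4.9 kcal/mol and -2.6 kcal/mol; this step's correction lies inside that range. With only the electronic barrier of a further step in hand: take off 3.5 kcal/mol, keep 1.4 kcal/mol as margin; at least four of five counted steps lay inside. Here: 78.7 kcal/mol with the median correction, 78.6 kcal/mol by the calculation: 0.1 kcal/mol apart, inside the margin.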